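Look at the groups on the reacting atoms as you read this drawing: `CO[C:4](=[O:1])[CH-:9][N+:7]#[C:6]c1cccc(C#N)c1>>CO[c:4]1[o:1][c:6](-c2cccc(C#N)c2)[n:7][cH:9]1`. The step drawn here, read from left to right, is a ring closure of a C-acyl nitrile ylide to an oxazole.

What sits on C6? A benzene ring, and that ring carries a cyano group at a meta position. The other neighbour of C6 is N7, joined to it by a triple bond, and N7 bears the formal plus charge. What stands on the far side of N7? C9, a carbon with one hydrogen and the formal minus charge. C9 is bonded to C4, the carbonyl carbon of a methyl ester, and C4 holds a double bond to O1 and a single bond to the methoxy oxygen. Now read along the chain from the carbonyl oxygen: O1, C4, C9, N7, C6. You pass five atoms, with O1 at one end and C6 at the other.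

Which bond has to form? C6-O1, and it closes a five-membered ring. What happens to the bonds between those two ends? Write the ring with localised bonds and you can read that off. C4-O1 drops to a single bond. C9-C4 rises to a double bond. C6-N7 goes from a triple bond to a double bond. The product, `CO[c:4]1[cH:9][n:7][c:6](-c2cccc(C#N)c2)[o:1]1`, is a neutral oxazole with both formal charges gone: O1 now links C4 and C6, C4 bears the methoxy group, C6 bears the cyanophenyl ring, and C9 bears its hydrogen.

The two barriers are taken from the reactant at its lowest located minimum; one level serves throughout, B3LYP-D3(BJ)/def2-SVP, for geometries and harmonic frequencies too; free energies are for an ideal gas at 1 atm, 298.15 K; in this class one molecule passes through the saddle point. A Gibbs free energy of activation adds to the electronic barrier the changes in zero-point energy, thermal enthalpy and, times minus the temperature, entropy. The electronic barrier of this step, 6.0 kcal/mol, becomes 6.7 kcal/mol in free energy: the correction amounts to +0.7 kcal/mol. One molecule keeps its translation and nearly all its rotation: the entropy term alone comes to +1.5 kcal/mol. Four in five of 54 counted steps of the class show a correction from 0.0 kcal/mol to +1.6 kcal/mol, median +0.9 kcal/mol; this step's correction lies inside that range. Once 0.9 kcal/mol was added, the electronic barrier came within the margin, 0.9 kcal/mol, of the barrier in free energy in at least four of five counted steps; estimate a further step likewise. This step's own sum, 6.9 kcal/mol, misses the computed 6.7 kcal/mol by 0.2 kcal/mol: inside the margin.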